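`CC[C:5]#[N+:4][O-:9].COB(OC)[C:8]#[CH:6]>>CC[c:5]1[n:4][o:9][c:8](B(OC)OC)[cH:6]1`

`CC[C:5]#[N+:4][O-:9].CO[C:8]#[CH:6]>>CC[c:5]1[n:4][o:9][c:8](OC)[cH:6]1`

As drawn, from left to right, either reaction is a 1,3-dipolar cycloaddition of a nitrile oxide to an alkyne.

The dimethoxyboryl member and the methoxy member share one partner, the nitrile oxide. It has an ethyl group on C5, a triple bond from C5 to N4, and O9 on N4; N4 carries a formal positive charge and O9 a formal negative one. The other partner in each member is a terminal alkyne, in which C6 bears a hydrogen and is triple-bonded to C8. Two bonds form in both reactions: C5-C6 joins the carbon end of the nitrile oxide to the hydrogen-bearing alkyne carbon, and O9-C8 joins its oxygen end to the other alkyne carbon. No bond breaks as drawn. C5-N4 and C6-C8, each triple in the reactants, drop to double bonds in the product. The one group that is changed sits directly on C8, an atom of the new O9-C8 bond. In the dimethoxyboryl member, C8 carries a boron atom with two methoxy groups on it; in the methoxy member, C8 carries the oxygen of a methoxy group. Each product is an isoxazole, a ring of five atoms running C5, N4, O9, C8, C6, and the ethyl group and the changed group stay on it as substituents.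

The energies in both media rest on the geometries optimised in the gas phase; the two barriers have the same kind of zero: the separated molecules; every barrier below is an electronic energy at B3LYP-D3(BJ)/def2-SVP; gaps of 1.0 kcal/mol or less are left uncalled. In the gas phase, the dimethoxyboryl member has a barrier of 5.9 kcal/mol and the methoxy member one of 8.3 kcal/mol; between the two lies a gap of 2.4 kcal/mol, the dimethoxyboryl member being the lower. The dimethoxyboryl member comes to a barrier of 6.7 kcal/mol in a conductor-like polarizable continuum model of toluene, the methoxy member to one of 9.6 kcal/mol: the two lie 2.9 kcal/mol apart, and the dimethoxyboryl member has the lower barrier. Set against the gas phase, the conductor-like model of toluene moves the dimethoxyboryl member's barrier by +0.8 kcal/mol and the methoxy member's by +1.3 kcal/mol: the gap (the methoxy member's barrier less the dimethoxyboryl member's) goes from +2.4 kcal/mol to +2.9 kcal/mol and so moves by 0.5 kcal/mol. Taking the counted pairs of the class together, 182 pairs of 139 reactions, the median size of a barrier's move is 1.1 kcal/mol, that of a gap's move 0.2 kcal/mol; 0.5 kcal/mol or less is the move of eight gaps in ten; where the gap is called in the gas phase, in 99 pairs, the order holds in the conductor-like model of toluene in 92, turns in none and is too close to call in 7; this pair is among those counted. When a further pair of the class is taken up, the gap in the gas phase stands for the gap in the conductor-like model of toluene, give or take 0.5 kcal/mol in eight cases of ten; the barriers themselves move at least twice as far: 1.1 kcal/mol in the median against 0.2 kcal/mol; none of these numbers says how accurate the continuum model is. This pair's own move of the gap, 0.5 kcal/mol, lies within the 0.5 kcal/mol that covers eight cases of ten; the pair's order holds: the dimethoxyboryl member has the lower barrier in the gas phase and in the conductor-like model of toluene.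

How often such an estimate holds was counted on some computed cases of the class; for further cases it may hold less often.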